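`c1(ccc(-n2cccc2)cc1)C(=O)N/[N:8]=[C:1](/[C:4]([NH:5][c:6]1ccc(c[cH:3]1)F)=[O:7])C`
`[NH:14]([C:12](=[O:11])[CH2:13]C)[c:9]1cc(ccc1OC)C(NC1CCC1)=O`

The part that moves is the bond from a carbonyl carbon to an amide nitrogen carrying a hydrogen and a benzene ring: C4-N5 in `c1(ccc(-n2cccc2)cc1)C(=O)N/[N:8]=[C:1](/[C:4]([NH:5][c:6]1ccc(c[cH:3]1)F)=[O:7])C`, case A, and C12-N14 in `[NH:14]([C:12](=[O:11])[CH2:13]C)[c:9]1cc(ccc1OC)C(NC1CCC1)=O`, case B. The source of structures and energies is a neural network potential named OrbMol v2. Reading the drawings end by end, the nitrogen ends look alike, with H5 and C6 on N5, and H14 and C9 on N14. In each the step is a rotation around the carbon-nitrogen bond in an N-aryl amide. The carbonyl ends part ways. C4 carries C1, an imine carbon with a methyl group, double-bonded to N8, and N8 leads on through a second nitrogen to a benzoyl group bearing a pyrrole ring. C12 carries C13, the methylene of an ethyl group. The aryl rings differ too: the ring on N5 has fluorine opposite C6 and hydrogens on both ortho carbons, while the ring on N14 has a methoxy group on the neighbour of C9 and a cyclobutyl amide further round. The molecules differ in more than the groups next to the axis.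

Case A first, tracking who sits beside the carbonyl oxygen. In the first minimum C6 of case A stands on the side of O7, and in the second minimum H5 does. The torsion angle O7-C4-N5-H5 of case A moves from about 180° through 69° in the transition state to about 0°. At the transition state both groups on N5 of case A lean toward O7, one on each face of the carbonyl plane. Now the axis itself. At the transition state C4-N5 of case A comes to 1.43 Å; it is 1.35 Å in the first minimum and 1.36 Å in the second minimum. The total of the bond angles around N5 of case A moves from 360° through about 340° in the transition state to 358°. The bonds on the carbonyl carbon are worth a glance as well. At the saddle point C4-C1 of case A comes to 1.49 Å; it is 1.51 Å in the first minimum and 1.51 Å in the second minimum, and at the saddle point C4-O7 of case A comes to 1.20 Å; it is 1.22 Å in the first minimum and 1.22 Å in the second minimum. N8 sits on C1, next door to C4, and H5 is the amide hydrogen, which makes this pair worth following along the path. The contact H5···N8 of case A reads 3.3 Å in the transition state, against 2.1 Å in the first minimum and 3.8 Å in the second minimum. N5-C6 of case A turns as well on the way. The departure from flat about N5-C6 of case A reads about 35° at the saddle, against about 0° in the first minimum and about 65° in the second minimum. Time for the energies. Gas-phase electronic energy is meant, counted from the starting minimum. The path crosses a saddle point 22.5 kcal/mol above the start for case A. One starting conformer of each molecule was followed. Counted from the start, the final form of case A is 7.9 kcal/mol higher, leaving a return barrier of case A of 14.6 kcal/mol. OrbMol v2 stands in for ωB97M-V with def2-TZVPD.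

Now case B, where C13 beside C12 holds hydrogens and a methyl carbon, and the methoxy oxygen sits on the ring neighbour of C9. The side of O11 of case B is held by C9 in the first minimum and by H14 in the second minimum. C12-N14 of case B moves from 1.37 Å through 1.45 Å in the transition state to 1.38 Å. C13-C12 of case B turns as well on the way, and N14-C9 of case B turns as well on the way. This path crosses a saddle point 17.0 kcal/mol above the start for case B. Each molecule has a single computed saddle point here, and others may exist. The step of case B ends 4.5 kcal/mol above its start. Putting the cases side by side gives the bottom line. Case A has the higher barrier, 5.5 kcal/mol above that of case B.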